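The question is how high the barrier of the step `O=c1o[cH:7][cH:5][cH:1][cH:8]1.O=C/[CH:4]=[CH:6]/Cl>>O=C[C@H:4]1[C@H:7]2OC(=O)[C@H:8]([CH:1]=[CH:5]2)[C@@H:6]1Cl` is, and on which choices that number depends. In `O=c1[cH:8][cH:1][cH:5][cH:7]o1` the ring oxygen is bonded to C7 and the ring carbonyl carbon to C8. In `O=C/[CH:4]=[CH:6]/Cl` C4 carries the aldehyde group and C6 carries the chlorine. Two bonds form, C8-C6 and C7-C4. C1-C5 rises to a double bond, while C8-C1, C5-C7 and C6-C4 each drop to a single bond. As drawn, from left to right, this step is a Diels-Alder reaction of a 2-pyrone with an alkene.

The forecaster reasoned that the ring would have to give up a partly delocalized character, which should push the barrier above that of an open-chain diene. The forecaster expected the aldehyde group to lower the barrier. It thought the chlorine would contribute little to that. The forecaster reasoned that two sigma bonds replacing two pi bonds should make the step clearly downhill, but that the lost ring delocalization should trim the gain.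

The level is ωB97M-V/def2-TZVP//B3LYP-D3(BJ)/def2-SVP in the gas phase, the energies are given in electronic energy and a barrier is counted from the separated molecules, unless something else is named. On this footing the step has a 21.3 kcal/mol barrier in electronic energy above the separated molecules at ωB97M-V/def2-TZVP//B3LYP-D3(BJ)/def2-SVP in the gas phase. The blind forecast of 23.0 kcal/mol for the barrier in electronic energy above the separated molecules at ωB97M-V/def2-TZVP//B3LYP-D3(BJ)/def2-SVP in the gas phase lies 1.7 kcal/mol over the calculated value and counts as a hit.

The kinds of energy come next, one at a time. Adding the vibrational zero-point term gives a 22.6 kcal/mol barrier in electronic energy with zero-point energy above the separated molecules at ωB97M-V/def2-TZVP//B3LYP-D3(BJ)/def2-SVP in the gas phase. Next comes a 21.9 kcal/mol barrier in enthalpy above the separated molecules at ωB97M-V/def2-TZVP//B3LYP-D3(BJ)/def2-SVP in the gas phase. The step then shows a 36.0 kcal/mol barrier in free energy (harmonic, 1 atm) above the separated molecules at ωB97M-V/def2-TZVP//B3LYP-D3(BJ)/def2-SVP in the gas phase. The treatment of low modes after Grimme places the entropy of each vibration between that of a harmonic oscillator and that of a free rotor, the closer to the rotor the softer the vibration, while zero-point energy and enthalpy stay harmonic. With that treatment the saddle point stands at a 36.4 kcal/mol barrier in free energy (low modes after Grimme, 1 atm) above the separated molecules at ωB97M-V/def2-TZVP//B3LYP-D3(BJ)/def2-SVP in the gas phase. Moving to the other standard state yields a 34.1 kcal/mol barrier in free energy (harmonic, 1 M) above the separated molecules at ωB97M-V/def2-TZVP//B3LYP-D3(BJ)/def2-SVP in the gas phase and a 34.5 kcal/mol barrier in free energy (low modes after Grimme, 1 M) above the separated molecules at ωB97M-V/def2-TZVP//B3LYP-D3(BJ)/def2-SVP in the gas phase.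

So far every barrier starts from the separated molecules. The complex of the two partners offers a second zero. Counted from the complex of the two partners the barrier in electronic energy at B3LYP-D3(BJ)/def2-SVP in the gas phase is 8.6 kcal/mol higher than counted from the separated molecules. One caution: in a basis of this size each partner borrows the other's basis functions once the two are close, which lowers the complex and the transition state by a few kcal/mol against the separated molecules (basis-set superposition). The step has a 28.1 kcal/mol barrier in electronic energy above the complex of the two partners at ωB97M-V/def2-TZVP//B3LYP-D3(BJ)/def2-SVP in the gas phase. Its counterpart is a 30.7 kcal/mol barrier in free energy (low modes after Grimme, 1 atm) above the complex of the two partners at ωB97M-V/def2-TZVP//B3LYP-D3(BJ)/def2-SVP in the gas phase.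

Now to where the step leads. The step has a reaction energy that comes to -27.4 kcal/mol in electronic energy between the separate, relaxed molecules of the two sides at ωB97M-V/def2-TZVP//B3LYP-D3(BJ)/def2-SVP in the gas phase. The blind forecast of -17.0 kcal/mol for the reaction energy in electronic energy between the separate, relaxed molecules of the two sides at ωB97M-V/def2-TZVP//B3LYP-D3(BJ)/def2-SVP in the gas phase lies 10.4 kcal/mol over the calculated value. The path shows a reaction energy that comes to -19.5 kcal/mol in electronic energy between the minima at the two ends of the path at ωB97M-V/def2-TZVP//B3LYP-D3(BJ)/def2-SVP in the gas phase. The geometry level shows a reaction energy that comes to -12.2 kcal/mol in electronic energy between the minima at the two ends of the path at B3LYP-D3(BJ)/def2-SVP in the gas phase.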